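Look at the open chain `C/[CH:4]=[C:7](O)/[C:8](C)=[N:9]/N` before anything else. C4 carries a methyl group and a hydrogen, and it is doubly bonded to C7. C7 bears the hydroxyl group and is joined to C8. C8 carries a methyl group and is doubly bonded to N9, and N9 bears the amino group. Four atoms in a row, then, with a double bond at each end of the row. What does the product `C[CH:4]1[N:9](N)[C:8](C)=[C:7]1O` ask of them? C4-N9 forms, so the two ends of the row meet and a four-membered ring closes. C7-C4 drops to a single bond, C7-C8 rises to a double bond, and C8-N9 drops to a single bond.

What would you say about this step from the drawings alone? The forecaster reasoned that the two ends of the chain must twist in the same sense while the new bond is made. It thought that the open chain gives up the conjugation of its two double bonds for a small ring, so the closure should be costly. The forecaster judged that the hydroxyl and methyl groups on the inner atoms would give no help, and it thought that the amino group could ease the change at nitrogen only slightly. The product was expected to lie well above the reactant, so the transition state should come late on the path. The forecaster pictured the twist and the bond making as one motion, so the path should pass over one transition state with no intermediate.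

Now follow the path itself, from the open chain toward the ring. Two conventions come with it. For the energies, the level is B3LYP-D3(BJ)/def2-SVP in the gas phase and the energies are given in electronic energy, unless something else is named; a barrier is counted from the minimum at the reactant end of the path. For the bonds, charges are IAO charges and bond orders are Wiberg bond orders in the IAO basis.

Where do the two ends stand at the start of the stretch? Keep your eye on the distance between the carbon end and the nitrogen end: at 1% of the stretch of the path in which the bonds change the electronic energy at B3LYP-D3(BJ)/def2-SVP in the gas phase is 20.6 kcal/mol above the minimum at the reactant end of the path, with C4-N9 at 2.50 Å (bond order 0.12).

How high is the top? The path passes over a 44.9 kcal/mol barrier in electronic energy above the minimum at the reactant end of the path at B3LYP-D3(BJ)/def2-SVP in the gas phase. Single-point energies on the same geometries yield a 44.9 kcal/mol barrier in electronic energy above the minimum at the reactant end of the path at ωB97M-V/def2-TZVP//B3LYP-D3(BJ)/def2-SVP in the gas phase. On the height of the top, the blind forecast of 38.0 kcal/mol for the barrier in electronic energy above the minimum at the reactant end of the path at B3LYP-D3(BJ)/def2-SVP in the gas phase came out 6.9 kcal/mol too low.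

And where on the stretch is that top? In the calculation, the transition state comes at 64% of the stretch of the path in which the bonds change. The blind forecast that the transition state would be late does not hold: judged by how far the bond changes have come, the transition state is central.

Go on past the top and look again at the same pair of atoms, now on the product side: at 76% of the stretch of the path in which the bonds change the electronic energy at B3LYP-D3(BJ)/def2-SVP in the gas phase is 43.0 kcal/mol above the minimum at the reactant end of the path, with C4-N9 at 1.84 Å (bond order 0.72).

One question is left: how many stages does the path have? As for its shape, the blind forecast that the path would run in one stage holds: the path runs in one stage.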